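I start with the drawn structure, `COC(OC)/[CH:9]=[CH:1]/[CH2:8][O:5][C:2](C)=[CH2:7]`. C2 carries a methyl group and the methylene end C7. O5 links C2 to the methylene C8. C8 sits next to the double bond C1-C9. C9 carries the carbon with the two methoxy groups.

I trace the change. C7-C9 forms. O5-C8 breaks. C2-O5 rises to a double bond, and C8-C1 rises to a double bond. C7-C2 drops to a single bond, and C1-C9 drops to a single bond. The reacting atoms make a ring of six atoms at the transition state, a chair. The product is `COC(OC)[C@@H:9]([CH2:7][C:2](C)=[O:5])[CH:1]=[CH2:8]`: a methyl ketone, a vinyl group, and a new stereocentre at C9.

Now the height, judged from the structures alone. The forecaster reasoned that the methyl group on C2 would make the enol ether somewhat richer in electrons. It thought the group with two methoxy oxygens on C9 should pull electrons, delay the forming bond and push the barrier up slightly. The forecaster concluded that no substituent would give a strong lowering, so it expected a barrier ordinary for an aliphatic rearrangement of this type. The forecaster argued that the driving force should come from trading a carbon-carbon pi bond and a carbon-oxygen sigma bond for a carbon-oxygen pi bond and a carbon-carbon sigma bond. It expected a clearly negative reaction energy.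

I need a convention before any energy: the level is ωB97M-V/def2-TZVP//B3LYP-D3(BJ)/def2-SVP in the gas phase and the energies are given in electronic energy, unless something else is named; a barrier is counted from the reactant at its lowest located minimum. The saddle point stands as a 31.3 kcal/mol barrier in electronic energy above the reactant at its lowest located minimum at ωB97M-V/def2-TZVP//B3LYP-D3(BJ)/def2-SVP in the gas phase. On the height, the blind forecast of 29.0 kcal/mol for the barrier in electronic energy above the reactant at its lowest located minimum at ωB97M-V/def2-TZVP//B3LYP-D3(BJ)/def2-SVP in the gas phase came out 2.3 kcal/mol too low. The two sides are joined by a reaction energy of -22.7 kcal/mol in electronic energy between the separate, relaxed molecules of the two sides at ωB97M-V/def2-TZVP//B3LYP-D3(BJ)/def2-SVP in the gas phase. The blind forecast of -17.0 kcal/mol for the reaction energy in electronic energy between the separate, relaxed molecules of the two sides at ωB97M-V/def2-TZVP//B3LYP-D3(BJ)/def2-SVP in the gas phase came out 5.7 kcal/mol too high.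

That is one way to quote this barrier. I go through the other kinds of energy. Zero-point energy comes next: going from electronic energy to electronic energy with zero-point energy at B3LYP-D3(BJ)/def2-SVP in the gas phase lowers the barrier, counted from the reactant at its lowest located minimum, by 1.1 kcal/mol. The calculation then has a 30.1 kcal/mol barrier in electronic energy with zero-point energy above the reactant at its lowest located minimum at ωB97M-V/def2-TZVP//B3LYP-D3(BJ)/def2-SVP in the gas phase. The enthalpy of activation is the difference in enthalpy between saddle point and reactant, with zero-point and thermal terms added to the electronic energy. For this step it is a 29.6 kcal/mol barrier in enthalpy above the reactant at its lowest located minimum at ωB97M-V/def2-TZVP//B3LYP-D3(BJ)/def2-SVP in the gas phase. Then the free energy, with all modes harmonic: a 32.9 kcal/mol barrier in free energy (harmonic, 1 atm) above the reactant at its lowest located minimum at ωB97M-V/def2-TZVP//B3LYP-D3(BJ)/def2-SVP in the gas phase. I change the standard state and find a 32.9 kcal/mol barrier in free energy (harmonic, 1 M) above the reactant at its lowest located minimum at ωB97M-V/def2-TZVP//B3LYP-D3(BJ)/def2-SVP in the gas phase. I finish with the treatment of the low modes, which leaves a 31.6 kcal/mol barrier in free energy (low modes after Grimme, 1 atm) above the reactant at its lowest located minimum at ωB97M-V/def2-TZVP//B3LYP-D3(BJ)/def2-SVP in the gas phase.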